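Notes to self on the ring opening of `O/C=[C:5](/O)[C:4]1([NH2:3])C[CH2:7]1` to `O/C=[C:5](/O)[CH2:7]C[C-:4]=[NH2+:3]`.

What the drawing shows. C4 is a carbon of a three-membered carbon ring, and it carries two substituents: the amino nitrogen N3 and the alkene carbon C5. C5 bears a hydroxyl group and is doubly bonded to a further carbon that bears a hydroxyl group of its own. C7 is a plain methylene of the ring, joined to C4 and to the other ring methylene. In the product the ring is gone. C5 now sits on C7, the chain runs from C5 through C7 and the other methylene to C4, and C4 keeps only that one carbon neighbour and N3. As drawn, C4 has a formal negative charge and N3 a formal positive one, with a double bond between them. The bookkeeping: C7-C5 forms, C4-C7 breaks, C4-C5 breaks, and C4-N3 rises to a double bond. At the saddle point C4, C5 and C7 make up a ring of three, with C4-N3 outside it.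

What one would anticipate from the structures alone. The forecaster reasoned that the nitrogen lone pair would support C4 as its bonds give way. It mistakenly thought that the hydroxyl-bearing double bond could spread charge or spin left at C5 while C5 is passed across; C5 is vinylic, so breaking C4-C5 would leave that charge or spin in a σ orbital orthogonal to the π bond. On that premise the forecaster argued that C4-C5 has both fragments supported, so it expected that bond to stretch ahead of C4-C7. It pictured C5 swinging over to C7, with C4-C7 expected to give way only once C5 is attached there. The forecaster pictured a separate stretching phase before the final ring bond breaks, so the path should run in two stages. The forecaster judged the open product to be high in energy, so the transition state should come late. The same reasoning fed its guessed barrier height.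

Now the computed path, from the reactant end. Conventions for these notes: the level is B3LYP-D3(BJ)/def2-SVP in the gas phase and the energies are given in electronic energy, unless something else is named; a barrier is counted from the minimum at the reactant end of the path. Also, by bond order is meant the Wiberg bond order in the IAO basis, by charge the IAO charge.

The thing to look at near the start of the stretch is how the three carbons C4, C5 and C7 stand to one another: at 2% of the stretch of the path in which the bonds change the electronic energy at B3LYP-D3(BJ)/def2-SVP in the gas phase is 29.9 kcal/mol above the minimum at the reactant end of the path, with C7-C5 at 2.31 Å (bond order 0.03), C4-C7 at 1.67 Å (0.80), C4-C5 at 1.48 Å (1.00).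

Next, where is the top, and what do the same three contacts look like there? The transition state lies at 44% of the stretch of the path in which the bonds change. In detail, at 44% of the stretch of the path in which the bonds change the electronic energy at B3LYP-D3(BJ)/def2-SVP in the gas phase is 60.4 kcal/mol above the minimum at the reactant end of the path, with C7-C5 at 1.84 Å (bond order 0.54), C4-C7 at 1.95 Å (0.34), C4-C5 at 1.54 Å (0.89). Regarding position: the blind forecast that the transition state would be late does not hold: judged by how far the bond changes have come, the transition state is central.

Do the bonds change one after the other? For the two bonds that break, the markers are these: C4-C7 reaches half of its change at 34% of the stretch of the path in which the bonds change, and C4-C5 reaches half of its change at 73% of that stretch. As to the new bond, along the path C7-C5 changes before C4-C5. The blind forecast that C4-C5 would change before C4-C7 along the path does not hold: along the path C4-C5 lags behind C4-C7. About the profile as a whole, the forecast that the path would run in two stages does not hold: the path runs in one stage.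

How high is the climb? The path's own top corresponds to a barrier in electronic energy above the minimum at the reactant end of the path at B3LYP-D3(BJ)/def2-SVP in the gas phase that comes to 60.4 kcal/mol. A single-point check on the same geometries yields a barrier in electronic energy above the minimum at the reactant end of the path at ωB97M-V/def2-TZVP//B3LYP-D3(BJ)/def2-SVP in the gas phase that comes to 62.6 kcal/mol. For the height, the blind forecast of 42.0 kcal/mol for the barrier in electronic energy above the minimum at the reactant end of the path at B3LYP-D3(BJ)/def2-SVP in the gas phase came out 18.4 kcal/mol too low.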